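Let me replay the forecast before I look at anything computed. The forecaster's first thought on seeing the structures was that a five-membered ring would fall apart and leave a three-membered one. I write the reactant down: `C=[C:2]1C[N:1](C)[CH2:7][O:5]1`. The products are `[O:5]=[CH2:7]` and `C=[C:2]1C[N:1]1C`. I read the bond changes off the drawing. N1-C2 forms. C2-O5 breaks. C7-N1 breaks. The pair C7 and O5 stays joined and leaves as the small carbonyl product. Fine. That is the bookkeeping.

Now the reasoning on the barrier. The forecaster reasoned that the carbonyl bond gained would not pay for what the small ring costs. It reasoned that the barrier should sit above an unfavourable reaction energy. The forecaster argued that N1 would have to push O5 off a vinylic carbon, where the geometry for attack should be poor. It thought that the tight four-centre arrangement would be electronically unfavourable. The forecaster judged the enol ether oxygen to be a mediocre leaving group. The nitrogen lone pair was expected to help, either by pushing the carbonyl unit out or by attacking C2. From all this the forecaster concluded that the barrier should be very large.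

Next, the look of the saddle point. The forecaster reasoned that such a costly step should have a transition state like the products. It called the position late. The forecaster pictured C7-N1 as largely broken, with the departing fragment expected to be close to planar. It therefore guessed a long C7-N1 distance. For N1-C2 the forecaster thought of the gap in the reactant ring and of the bond in the product. It expected a contact that would be substantially formed but stretched.

That is the whole forecast. I commit to it and turn to the computed structure.

The saddle point and the energies are the RGD1 data set's: electronic energies at B3LYP-D3/TZVP in the gas phase, each side as the set optimised it, each molecule on its own. The set assigned the saddle point to this reaction with a trained classifier and reports no path followed from it at a DFT level. Bond orders (Wiberg, IAO basis) and IAO charges are ours, at B3LYP-D3(BJ)/def2-SVP on the set's geometries.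

I take the geometry of the four-membered ring of reacting atoms, one bond per step. I find N1-C2 at 1.62 Å at the transition state. For this contact, the forecast of 1.65 Å for N1-C2 came out 0.03 Å too long, which counts as a hit. The bond to the leaving oxygen comes next, and I read C2-O5 at 1.92 Å. Then the bond that ties the carbonyl unit to nitrogen, where the optimised saddle point has C7-N1 at 1.50 Å. The forecast of 2.20 Å for C7-N1 came out 0.70 Å too long.

Lengths are done. Now the bond orders. The calculation has N1-C2 with a bond order of 0.67 and C2-O5 with a bond order of 0.40. Beside them stand C7-N1 with a bond order of 0.88 and C7-O5 with a bond order of 1.11. A direct comparison of the two breaking bonds: the bond order of C2-O5 at the transition state, 0.40, is smaller than that of C7-N1, 0.88.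

How much of its change has each bond made? N1-C2 has made 62% of its change in bond order at the transition state, and C2-O5 has made 62% of its change in bond order. For the third bond, C7-N1 has made 14% of its change in bond order. N1-C2 is further along than C7-N1 at the transition state, and C2-O5 is further along than C7-N1 at the transition state. I also note a synchronicity of 0.65 at the transition state. Averaged, the three forming and breaking bonds have made 46% of their change in bond order on average at the transition state. On where the saddle point stands between the two sides, the blind forecast that the transition state would be late does not hold: this is a central transition state.

The energies remain. The two sides differ by a reaction energy that comes to 43.9 kcal/mol. The back reaction has a reverse barrier above the separate products that comes to 33.1 kcal/mol. In the forward direction the computed result is a 77.0 kcal/mol barrier above the reactant. As to that height, the blind forecast of 85.0 kcal/mol for the barrier came out 8.0 kcal/mol too high.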